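Let us put both on the board: the first reaction, `C1[C@H]2O[C@H]2[CH2:4][O:2]1>>C1[C@H]2O[C@H]2[C-:4]=[O+:2]1.[H][H]`, and under it the second reaction, `O=Cc1[nH]c[n:8][cH:3]1>>O=Cc1[nH][cH+][nH:8][c-:3]1`. Do these two barriers keep their order and their distance from each other when we walk from electronic energy to free energy?

We read the drawings and leave the energies for afterwards. The reactant of the first reaction is `C1[C@H]2O[C@H]2[CH2:4][O:2]1`. It is a saturated bicycle with two oxygen atoms, and every bond in it is drawn single. A five-membered cyclic ether shares one carbon-carbon bond with a three-membered epoxide ring. The ether oxygen is O2, and on either side of it stands a methylene group. One of these methylene carbons is C4. It bears the two hydrogens H4a and H4b, and its other ring neighbour is an epoxide carbon. Everything that changes here touches this one carbon. C4-H4a breaks and C4-H4b breaks, and H4a-H4b forms, a new bond between the two departing hydrogens. C4-O2 rises to a double bond in the drawing. On the product side we have `C1[C@H]2O[C@H]2[C-:4]=[O+:2]1`, where C4 has given up both hydrogens and carries a formal negative charge, while O2 carries a formal positive charge. Beside it stands `[H][H]`, a molecule of dihydrogen. The epoxide, the other methylene group and both stereocentres appear unchanged on either side of the arrow.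

Now the second reaction, whose reactant is `O=Cc1[nH]c[n:8][cH:3]1`. It is an imidazole, a five-membered unsaturated ring of three carbons and two nitrogens, and one ring carbon bears an aldehyde group. One nitrogen carries a hydrogen; the other, N8, carries none in the reactant. C3 is the ring carbon between N8 and the carbon with the aldehyde group, and it bears H3. C3-H3 breaks and N8-H3 forms: the hydrogen moves to the neighbouring ring atom. In the product `O=Cc1[nH][cH+][nH:8][c-:3]1` both nitrogens bear a hydrogen, C3 is drawn with a formal negative charge, and the carbon between the two nitrogens is drawn with a formal positive charge. The ring stays closed and the aldehyde group is untouched.

Where are the two alike? In each, a ring carbon next to a ring heteroatom gives up hydrogen and ends with a formal negative charge, and in each the drawn product holds a formal positive charge in the same five-membered ring. Where are they unlike? One ring is saturated and fused to an epoxide; the other is unsaturated and bears an aldehyde group. One carbon gives up two hydrogens, which bond to each other and depart; the other carbon gives up one hydrogen, which stays in the molecule on nitrogen. In one product the positive charge is drawn on the oxygen directly bonded to the negative carbon; in the other it is drawn on a carbon one nitrogen away. Counting molecules and hydrogens, the first reaction's one reactant molecule ends as two molecules, the second reaction's stays one; in both a hydrogen is among the atoms whose bonds form or break.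

Now we need energies, and a convention for them. All barriers here stand at ωB97M-V/def2-TZVP on geometries from B3LYP-D3(BJ)/def2-SVP in the gas phase; each barrier is counted from the minimum at the reactant end of the path. Temperature 298.15 K; zero-point and thermal terms from the frequencies at B3LYP-D3(BJ)/def2-SVP. From electronic energy to free energy, the first reaction's barrier in kcal/mol reads 89.7, 83.1 (zero-point energy added), 83.2 (enthalpy), 83.1 (free energy, harmonic, 1 atm), 83.1 (free energy, low modes after Grimme, 1 M). The barrier of the second reaction, kind by kind, in kcal/mol: 85.5 (electronic energy), 81.3 (with zero-point energy), 81.4 (enthalpy), 81.3 (free energy, harmonic, 1 atm), 81.3 (free energy, low modes after Grimme, 1 M).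

We take the steps one at a time, beginning with the zero-point energy. By the calculation, adding zero-point energy moves the first reaction's barrier by -6.6 kcal/mol and the second reaction's by -4.2 kcal/mol: the first reaction's step is the lower by 2.4 kcal/mol. What does the step from enthalpy to free energy do? Computed side by side, from enthalpy to free energy (harmonic, 1 atm) the first reaction's barrier shifts by -0.1 kcal/mol and the second's by -0.1 kcal/mol: the two steps are about the same. How do the two zero-point steps sit among other computed reactions of their own kind? -6.6 kcal/mol is the first reaction's zero-point step; the 1,588 computed reactions in which one molecule ends as more have a median of -4.2 kcal/mol, with the first tenth at -6.1 kcal/mol and the last at -2.3 kcal/mol: it lies below the first. -4.2 kcal/mol is the second reaction's zero-point step; the 5,363 computed reactions in which one molecule stays one have a median of -2.2 kcal/mol, with the first tenth at -3.9 kcal/mol and the last at -0.9 kcal/mol: it lies below the first. There remains the change of standard state. From 1 atm to 1 M neither free-energy barrier moves: in each reaction one species becomes one saddle point. That brings us back to the question we opened with. In the calculation, in electronic energy the first reaction's barrier is the higher by 4.2 kcal/mol, in free energy (low modes after Grimme, 1 M) by 1.8 kcal/mol: the gap has shrunk by 2.4 kcal/mol. A final count from the computed set: as in 73 of 100 pairs of this kind, the reaction whose molecule ends as more has the lower zero-point step.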